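`COc1ccccc1[CH2:7][CH2:3][S@@:9](C)=[O:6]>>COc1ccccc1[CH:7]=[CH2:3].C[S:9][OH:6]`

`COC(OC)[CH2:7][CH2:3][S@:9](C)=[O:6]>>COC(OC)[CH:7]=[CH2:3].C[S:9][OH:6]`

Each of the two reactions drawn here, read from left to right, is a sulfoxide syn elimination.

The single change between the two structures is the group on C7. The 2-methoxyphenyl member carries there a benzene ring with a methoxy group on the ring carbon next to the point of attachment; the dimethoxymethyl member carries a carbon that bears one hydrogen and two methoxy groups. Each reactant is a methyl sulfoxide with a two-carbon chain: S9 holds a methyl group, O6 and the methylene carbon C3, and C3 is bonded to C7, another methylene carbon, which holds H7. In both reactions H7 passes from C7 to O6: the H7-O6 bond forms, H7-C7 breaks, and C3-S9 breaks in the same step. C7-C3 rises to a double bond, and S9-O6 drops to a single bond. The varied group stands directly on a reacting atom: C7 gives up H7 and keeps its bond to C3. The atoms of the group itself take no part in the bonds that change. The products in each case are an alkene, with C3 as its methylene end and the varied group on C7, and methanesulfenic acid, in which S9 holds the methyl group and O6, and O6 holds the former H7.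

One set of geometries, from the gas phase, serves both media; a gap is called only where it is larger than 1.0 kcal/mol; the zero of both barriers is the reactant at its lowest located minimum; the kind of energy and the level stay the same throughout: electronic energy, at B3LYP-D3(BJ)/def2-SVP.

In the gas phase the calculation gives 25.2 kcal/mol for the 2-methoxyphenyl member and 22.4 kcal/mol for the dimethoxymethyl member; the dimethoxymethyl member's is the lower by 2.8 kcal/mol.

In a conductor-like polarizable continuum model of acetonitrile one finds a barrier of 26.9 kcal/mol for the 2-methoxyphenyl member and of 25.3 kcal/mol for the dimethoxymethyl member; the gap is 1.6 kcal/mol, and the lower barrier is the dimethoxymethyl member's.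

Set against the gas phase, the conductor-like model of acetonitrile moves the 2-methoxyphenyl member's barrier by +1.7 kcal/mol and the dimethoxymethyl member's by +2.9 kcal/mol; the gap, the dimethoxymethyl member's barrier less the 2-methoxyphenyl member's, goes from -2.8 kcal/mol to -1.6 kcal/mol: a move of 1.2 kcal/mol.

Taking the counted pairs of the class together, 74 pairs of 69 reactions, the sizes of the moves have these medians: 1.8 kcal/mol for a barrier, 0.5 kcal/mol for a gap; for eight of ten gaps the move is 1.5 kcal/mol or less; where the gap is called in the gas phase, in 59 pairs, the order holds in the conductor-like model of acetonitrile in 53, turns in 2 and is too close to call in 4; this pair is among those counted.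

If a further pair of this class is in question, take the gap in the gas phase as the estimate of the gap in the conductor-like model of acetonitrile, usually to within 1.5 kcal/mol; a barrier by itself moves by 1.8 kcal/mol in the median, at least twice as far as a gap (0.5 kcal/mol); these numbers leave aside how near the continuum model comes to the truth.

Here the gap moves by 1.2 kcal/mol and so lies within the 1.5 kcal/mol that eight of ten keep; the dimethoxymethyl member has the lower barrier in the gas phase and in the conductor-like model of acetonitrile alike: the order holds.

How often such an estimate holds was counted on some computed cases of the class; for further cases it may hold less often.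

Outside that comparison, on the same geometries, the more reliable ωB97M-V/def2-TZVP gives gas-phase barriers of 36.6 kcal/mol for the 2-methoxyphenyl member and 34.5 kcal/mol for the dimethoxymethyl member.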